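What actually sits on the reacting atoms? The step as drawn is `COc1ccccc1[N+:11]#[C-:5].Cl[c:6]1[n:4][n:1][c:9](Cl)[n:7][n:8]1>>COc1ccccc1[N:11]=[C:5]1[C@:6]2(Cl)[N:4]=[N:1][C@@:9]1(Cl)[N:7]=[N:8]2`. On one side stands C5, the terminal carbon of the isocyanide, bound to N11. N11 stands on a benzene ring, and a methoxy group sits on the neighbouring ring carbon. The other molecule is a six-membered ring of two carbons and four nitrogens. C6 and C9 are those two carbons, each carrying a chlorine: N4 and N8 flank C6, and N1 and N7 flank C9.

As drawn, from left to right, this step is a [4+1] cycloaddition of an isocyanide to a 1,2,4,5-tetrazine.

What must change can be read from the two sides. C5-C6 and C5-C9 form, and C5 becomes a one-carbon bridge between C6 and C9. C5-N11 is drawn as a double bond in the product. N1-N4 and N8-N7 each rise to a double bond. C6-N4, C6-N8, C9-N1 and N7-C9 each drop to a single bond. Both chlorines stay on their carbons.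

The saddle point and the minima on both sides were optimised at B3LYP-D3(BJ)/def2-SVP. Every other level here is a single point on those geometries. Three things have to be known. How high is the barrier at the level of the geometry? What do the single points give? How far does each of them stand from the first number?

Unless something else is named, barriers are counted from the separated molecules and given in electronic energy, in the gas phase, at B3LYP-D3(BJ)/def2-SVP. For the level of the geometry, the calculation finds a barrier of 7.4 kcal/mol in electronic energy above the separated molecules at B3LYP-D3(BJ)/def2-SVP in the gas phase. The first single point brings a barrier of 13.2 kcal/mol in electronic energy above the separated molecules at M06-2X/def2-TZVP//B3LYP-D3(BJ)/def2-SVP in the gas phase. The second single point comes out with a barrier of 14.3 kcal/mol in electronic energy above the separated molecules at ωB97X-D/def2-TZVP//B3LYP-D3(BJ)/def2-SVP in the gas phase.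

And what separates the two sides of the step? The optimised minima give a reaction energy that comes to -8.6 kcal/mol in electronic energy between the separate, relaxed molecules of the two sides at B3LYP-D3(BJ)/def2-SVP in the gas phase. The first single point brings a reaction energy that comes to -3.8 kcal/mol in electronic energy between the separate, relaxed molecules of the two sides at M06-2X/def2-TZVP//B3LYP-D3(BJ)/def2-SVP in the gas phase. The second yields a reaction energy that comes to -5.5 kcal/mol in electronic energy between the separate, relaxed molecules of the two sides at ωB97X-D/def2-TZVP//B3LYP-D3(BJ)/def2-SVP in the gas phase.

How far, then, does each single point stand from the barrier of the geometry's own level? Set against B3LYP-D3(BJ)/def2-SVP, M06-2X/def2-TZVP//B3LYP-D3(BJ)/def2-SVP raises the barrier, counted from the separated molecules, by 5.8 kcal/mol; both barriers are in electronic energy in the gas phase. For the remaining single point, set against B3LYP-D3(BJ)/def2-SVP, ωB97X-D/def2-TZVP//B3LYP-D3(BJ)/def2-SVP raises the barrier, counted from the separated molecules, by 6.9 kcal/mol; both barriers are in electronic energy in the gas phase.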